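In the diazoketone `CC(=O)[CH:7]=[N+:4]=[N-:6]` the diazo carbon C7 bears a hydrogen and an acetyl group and is joined through N4 to the terminal nitrogen N6. In the alkene `C[C:9](C1CC1)=[CH2:3]` the carbon C9 bears a methyl and a cyclopropyl group, while C3 is an unsubstituted methylene end. The new bonds C7-C3 and N6-C9 form and give `CC(=O)[C@H:7]1[N:4]=[N:6][C@@:9](C)(C2CC2)[CH2:3]1`. The reacting atoms C7, N4, N6, C9 and C3 make up a ring of five atoms at the transition state, where the acetyl carbonyl group is s-trans to the C7-N4 double bond.

The forecaster reasoned that the alkyl groups on the alkene push electron density into its double bond. It reasoned that the acetyl group pulls density out of the dipole, so that the two partners should suit each other and keep the barrier on the low side for this class of addition. The quaternary centre growing at the substituted alkene carbon was expected to add something to the barrier. For the reaction energy, the forecaster argued that trading a pi bond and the cumulated dipole for two sigma bonds should release much energy. It thought that the lost conjugation between carbonyl and diazo unit would take some of that back.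

A convention is needed for the energies: what follows is electronic energy at ωB97M-V/def2-TZVP on geometries from B3LYP-D3(BJ)/def2-SVP in the gas phase wherever nothing else is named, with each barrier counted from the separated molecules. For the saddle point the calculation gives an 18.9 kcal/mol barrier in electronic energy above the separated molecules at ωB97M-V/def2-TZVP//B3LYP-D3(BJ)/def2-SVP in the gas phase. The blind forecast of 16.0 kcal/mol for the barrier in electronic energy above the separated molecules at ωB97M-V/def2-TZVP//B3LYP-D3(BJ)/def2-SVP in the gas phase came out 2.9 kcal/mol too low. The energy of the ring closure comes out as a reaction energy of -34.5 kcal/mol in electronic energy between the separate, relaxed molecules of the two sides at ωB97M-V/def2-TZVP//B3LYP-D3(BJ)/def2-SVP in the gas phase. On this second quantity, the blind forecast of -30.0 kcal/mol for the reaction energy in electronic energy between the separate, relaxed molecules of the two sides at ωB97M-V/def2-TZVP//B3LYP-D3(BJ)/def2-SVP in the gas phase came out 4.5 kcal/mol too high.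

The same saddle point carries other numbers. With the level changed on fixed structures, on the geometries optimised at B3LYP-D3(BJ)/def2-SVP, the saddle point's and those of the minima on both sides, the barrier in electronic energy above the separated molecules in the gas phase comes to 14.9 kcal/mol at B3LYP-D3(BJ)/def2-SVP, 22.6 kcal/mol at B3LYP/6-31G(d), 21.2 kcal/mol at ωB97X-D/def2-TZVP and 18.9 kcal/mol at ωB97M-V/def2-TZVP. Against the level of the geometry itself, set against B3LYP-D3(BJ)/def2-SVP, B3LYP/6-31G(d)//B3LYP-D3(BJ)/def2-SVP raises the barrier, counted from the separated molecules, by 7.7 kcal/mol, both in electronic energy in the gas phase. Likewise, set against B3LYP-D3(BJ)/def2-SVP, ωB97X-D/def2-TZVP//B3LYP-D3(BJ)/def2-SVP raises the barrier, counted from the separated molecules, by 6.3 kcal/mol, both in electronic energy in the gas phase.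

Next comes the kind of energy. Adding the vibrational ground state leads to a 20.3 kcal/mol barrier in electronic energy with zero-point energy above the separated molecules at ωB97M-V/def2-TZVP//B3LYP-D3(BJ)/def2-SVP in the gas phase. The thermal terms then yield a 19.7 kcal/mol barrier in enthalpy above the separated molecules at ωB97M-V/def2-TZVP//B3LYP-D3(BJ)/def2-SVP in the gas phase. The harmonic treatment arrives at a 33.4 kcal/mol barrier in free energy (harmonic, 1 atm) above the separated molecules at ωB97M-V/def2-TZVP//B3LYP-D3(BJ)/def2-SVP in the gas phase. As a shift, going from electronic energy to free energy (harmonic, 1 atm) at B3LYP-D3(BJ)/def2-SVP in the gas phase raises the barrier, counted from the separated molecules, by 14.5 kcal/mol. In the treatment of low modes after Grimme, the entropy of each vibration is placed between that of a harmonic oscillator and that of a free rotor, closer to the rotor the softer the vibration, while zero-point energy and enthalpy stay harmonic. This treatment produces a 33.9 kcal/mol barrier in free energy (low modes after Grimme, 1 atm) above the separated molecules at ωB97M-V/def2-TZVP//B3LYP-D3(BJ)/def2-SVP in the gas phase. Changing the standard state as well leaves a 32.0 kcal/mol barrier in free energy (low modes after Grimme, 1 M) above the separated molecules at ωB97M-V/def2-TZVP//B3LYP-D3(BJ)/def2-SVP in the gas phase.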